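Look at what is attached to the reacting atoms in `C/[C:2](c1c(F)c(F)c(F)c(F)c1F)=[S+:7]\[O-:4]`. C2 carries a methyl group and a pentafluorophenyl ring, and it is double-bonded to S7. S7 bears O4, drawn with a positive charge on sulfur and a negative charge on oxygen. So you have three atoms in a row, C2, S7 and O4, with carbon at one end and oxygen at the other. Now the partner, `FC(F)(F)[C:1]#[CH:9]`. Its triple bond runs between C1 and C9. C1 carries the trifluoromethyl group, and C9 carries a hydrogen.

What can these two molecules do to each other? The two ends of the three-atom unit, C2 and O4, each take one alkyne carbon, and a five-membered ring closes with S7 inside it. Which carbon goes to which end? You have two choices, and each is a path of its own. Here is the substituted carbon at oxygen path: `C/[C:2](c1c(F)c(F)c(F)c(F)c1F)=[S+:7]\[O-:4].FC(F)(F)[C:1]#[CH:9]>>C[C@@:2]1(c2c(F)c(F)c(F)c(F)c2F)[S:7][O:4][C:1](C(F)(F)F)=[CH:9]1`. C2-C9 forms and O4-C1 forms, so the carbon bearing the trifluoromethyl group ends up on oxygen. Here is the substituted carbon at carbon path: `C/[C:2](c1c(F)c(F)c(F)c(F)c1F)=[S+:7]\[O-:4].FC(F)(F)[C:1]#[CH:9]>>C[C@@:2]1(c2c(F)c(F)c(F)c(F)c2F)[S:7][O:4][CH:9]=[C:1]1C(F)(F)F`. Now C2-C1 forms and O4-C9 forms, so the carbon bearing the trifluoromethyl group ends up on C2. On both paths C2-S7 drops to a single bond, and the triple bond between C1 and C9 ends as a double bond in the ring.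

What could you expect from the drawings alone? The forecaster reasoned that the trifluoromethyl group would make C9 the better electrophilic site. The forecaster argued that O4 would reach for C9 on electronic grounds. It judged that this bias would count for less than the situation at C2. The forecaster reasoned that C1 arriving at C2 would press the trifluoromethyl group against the methyl group and the ring. It thought that C1 would sit far more comfortably beside the small oxygen O4. The forecaster expected that the substituted carbon at oxygen path would have the lower barrier, and it expected a definite gap between the two paths.

Barriers are counted from the separated molecules; unless something else is named they are given in electronic energy, in the gas phase, at ωB97M-V/def2-TZVP//B3LYP-D3(BJ)/def2-SVP. On the order of the two paths, the blind forecast that the substituted carbon at oxygen path would have the lower barrier does not hold: the barrier in electronic energy above the separated molecules at ωB97M-V/def2-TZVP//B3LYP-D3(BJ)/def2-SVP in the gas phase on the substituted carbon at carbon path, 20.2 kcal/mol, is lower than that on the substituted carbon at oxygen path, 22.0 kcal/mol. The blind forecast of 2.5 kcal/mol for the gap by which the substituted carbon at oxygen path would lie below the other, both barriers taken in electronic energy above the separated molecules at ωB97M-V/def2-TZVP//B3LYP-D3(BJ)/def2-SVP in the gas phase, came out 4.3 kcal/mol too large.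

Now follow each path to its saddle point. A word on terms first: charges are IAO charges and bond orders are Wiberg bond orders in the IAO basis, at B3LYP-D3(BJ)/def2-SVP. How far apart are the atoms of the new bonds? The optimised saddle point shows 2.30 Å for C2-C9 and 2.05 Å for O4-C1 at the transition state of the substituted carbon at oxygen path. The rival saddle point shows 2.38 Å for C2-C1 and 1.99 Å for O4-C9 at the transition state of the substituted carbon at carbon path. In both, the reacting atoms form a ring of five atoms. Where on the path do these saddle points lie? The transition state is early in both paths.

Where does that leave the two barriers? The barrier in electronic energy above the separated molecules at ωB97M-V/def2-TZVP//B3LYP-D3(BJ)/def2-SVP in the gas phase of the substituted carbon at carbon path lies 1.8 kcal/mol below that of the substituted carbon at oxygen path. The substituted carbon at carbon path is favoured over the substituted carbon at oxygen path, of the paths computed.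

What do the two alkyne carbons carry at these saddle points? You read -0.21 e on C9 at the transition state of the substituted carbon at oxygen path and -0.02 e on C1. The rival path has -0.18 e on C1 at the transition state of the substituted carbon at carbon path and -0.05 e on C9. The remaining reacting atoms come next: the two paths are about the same in the charge on C2 and the charge on O4, all at the transition state.

And the two products? The reaction energy in electronic energy between the separate, relaxed molecules of the two sides at ωB97M-V/def2-TZVP//B3LYP-D3(BJ)/def2-SVP in the gas phase on the substituted carbon at oxygen path, -52.8 kcal/mol, and that on the substituted carbon at carbon path, -53.7 kcal/mol, are about the same. How far does the gap hang on the method? The barrier in electronic energy above the separated molecules at B3LYP-D3(BJ)/def2-SVP in the gas phase on the substituted carbon at carbon path, 8.6 kcal/mol, is lower than that on the substituted carbon at oxygen path, 12.4 kcal/mol.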